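Start with what sits on the reacting atoms in `O[CH:7]=[O:6].C#[C:1][C:2](C)=O>>C#[C:1][CH:7](O)[O:6][C:2](C)=O`. In one molecule, C7 carries a hydrogen and a hydroxyl group and has a double bond to O6. In the other, C2 is a ketone carbon with a methyl group and its own oxygen, and its neighbour C1 is the inner carbon of a terminal alkyne.

Now compare the two sides. In the product, C1 is bonded to C7, which still holds its hydroxyl group and hydrogen. O6 now links C7 to C2, and C2 has become part of an ester group. Reading the bonds off the drawing, C7-C1 forms, C2-O6 forms, C2-C1 breaks and C7-O6 drops to a single bond. That makes two new bonds and one lost, all in the same step.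

At the saddle point, the reacting atoms C1, C2, O6 and C7 form a ring of four atoms. That saddle point and the minima on both sides were optimised at B3LYP-D3(BJ)/def2-SVP, and every other level here is a single point on those geometries. This leaves plain questions for anyone who meets such a barrier in a paper. How high is it? What number does each of the other levels give for this saddle point? How far does each number stand from that of the geometry's own level?

Energies are given in electronic energy at B3LYP-D3(BJ)/def2-SVP in the gas phase, unless something else is named, and a barrier is counted from the separated molecules. On that footing, the step faces a barrier of 53.7 kcal/mol in electronic energy above the separated molecules at B3LYP-D3(BJ)/def2-SVP in the gas phase.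

Three single points remain. The first gives the step a barrier of 58.0 kcal/mol in electronic energy above the separated molecules at B3LYP/def2-SVP//B3LYP-D3(BJ)/def2-SVP in the gas phase. The second brings a barrier of 56.8 kcal/mol in electronic energy above the separated molecules at M06-2X/def2-TZVP//B3LYP-D3(BJ)/def2-SVP in the gas phase. The third brings a barrier of 57.1 kcal/mol in electronic energy above the separated molecules at ωB97M-V/def2-TZVP//B3LYP-D3(BJ)/def2-SVP in the gas phase.

The shifts come next, in the same order. Going from B3LYP-D3(BJ)/def2-SVP to B3LYP/def2-SVP//B3LYP-D3(BJ)/def2-SVP, in electronic energy in the gas phase, raises the barrier, counted from the separated molecules, by 4.2 kcal/mol. In the same way, going from B3LYP-D3(BJ)/def2-SVP to M06-2X/def2-TZVP//B3LYP-D3(BJ)/def2-SVP, in electronic energy in the gas phase, raises the barrier, counted from the separated molecules, by 3.1 kcal/mol. Finally, going from B3LYP-D3(BJ)/def2-SVP to ωB97M-V/def2-TZVP//B3LYP-D3(BJ)/def2-SVP, in electronic energy in the gas phase, raises the barrier, counted from the separated molecules, by 3.3 kcal/mol.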